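`COC(=O)[C:4]1=[CH:1][CH:3]=[CH:8][CH2:9][S:5]1>>COC(=O)[C:4](/[CH:1]=[CH:3]\[CH:8]=[CH2:9])=[S:5]`

`CO[C:4]1=[CH:1][CH:3]=[CH:8][CH2:9][S:5]1>>CO[C:4](/[CH:1]=[CH:3]\[CH:8]=[CH2:9])=[S:5]`

The two reactions drawn here belong to one class: read from left to right, each is a six-electron ring opening of a 2H-thiopyran, in which the bond from sulfur to the saturated ring carbon breaks, to an open-chain thiocarbonyl compound with a cis middle double bond.

One group is changed between the two structures: C4 bears a methoxycarbonyl group in the methoxycarbonyl member and a methoxy group in the methoxy member. The methoxycarbonyl group is bonded to C4 through its carbonyl carbon, the methoxy group through its oxygen. Each reactant is a six-membered ring of C4, C1, C3, C8, C9 and S5, with C9 as its methylene carbon and with double bonds at C1-C4 and C8-C3. The bond changes are drawn alike in both members. S5-C9 breaks, and no bond forms. S5-C4 rises to a double bond. C9-C8 and C3-C1 each rise to a double bond as well. C8-C3 and C1-C4 each drop to a single bond. The changed group stands on C4, which neither gains nor loses a bond as drawn. C4 is bonded to S5, one end of the breaking bond, and this places the group next to an atom that loses a bond. Each product is an open chain with the atom sequence C9, C8, C3, C1, C4, with a methylene end at C9 and with S5 as the thiocarbonyl sulfur on C4, which still bears the changed group.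

For either member a barrier is the height above the reactant at its lowest located minimum; gaps of 1.0 kcal/mol or less are left uncalled; each structure is optimised at B3LYP-D3(BJ)/def2-SVP, and the harmonic frequencies are computed on it at the same level; all barriers here come from one level, B3LYP-D3(BJ)/def2-SVP, in the gas phase; a free energy here means 298.15 K and an ideal gas at 1 atm for every molecule. In electronic energy the barrier is 28.5 kcal/mol for the methoxycarbonyl member and 18.1 kcal/mol for the methoxy member; the gap is 10.4 kcal/mol, and the lower barrier is the methoxy member's. The methoxycarbonyl member's barrier stands at 26.8 kcal/mol and the methoxy member's at 16.8 kcal/mol in free energy: the methoxy member has the lower barrier, by 10.0 kcal/mol. Going from electronic energy to free energy, the barrier of the methoxycarbonyl member moves by -1.7 kcal/mol, that of the methoxy member by -1.3 kcal/mol: the gap (the methoxy member's barrier less the methoxycarbonyl member's) goes from -10.4 kcal/mol to -10.0 kcal/mol and so moves by 0.4 kcal/mol. With 263 pairs of 242 reactions of this class counted, the median size of a barrier's move is 1.6 kcal/mol, that of a gap's move 0.2 kcal/mol; 0.7 kcal/mol or less is the move of eight gaps in ten; among the 160 pairs with a called gap in electronic energy the order is the same in free energy for 150, the other way round for none and too close to call for 10; the count takes in this pair too. If a further pair of this class is in question, the gap in free energy is usually found within 0.7 kcal/mol of the gap in electronic energy; a single barrier is another matter: its median move, 1.6 kcal/mol, is at least twice the gap's, 0.2 kcal/mol; the 0.7 kcal/mol comes from the spread of the gaps' moves and says nothing of the error of the harmonic treatment. Here the gap moves by 0.4 kcal/mol, which is within the allowance of 0.7 kcal/mol; the methoxy member has the lower barrier in electronic energy and in free energy alike: the order holds.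

How often such an estimate holds was counted on some computed cases of the class; for further cases it may hold less often.

Outside that comparison, on the same geometries, the more reliable ωB97M-V/def2-TZVP gives electronic barriers of 35.8 kcal/mol for the methoxycarbonyl member and 25.8 kcal/mol for the methoxy member.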